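Look at the drawing first: `c1(c(N)[c:4]c(OC[CH:1]=[CH2:2])c(C)c1)/N=N/c1ccc2c(CCC(=O)N2)c1>>C1Oc2[c:4](c(N)c(cc2C)/N=N/c2cc3CCC(Nc3cc2)=O)[CH2:2][CH:1]1`. C4 is the ring carbon with the open valence. One ring neighbour of C4 carries the amino group, and the other carries the ether oxygen, which reaches C1 through a methylene group. C2 is the terminal carbon of the double bond. The methyl group sits on the next ring carbon beyond the oxygen-bearing one, and the azo link sits on the next one beyond the amino-bearing carbon, so neither group is attached to a neighbour of C4.

Between the two drawings, C2-C4 forms, C2-C1 turns into a single bond, and the product carries its open valence on C1. As drawn, the step is an attack of an aryl radical on an allyl group that makes a six-membered ring.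

That drawing leaves three questions for a synthetic chemist. How close are C2 and C4 at the saddle point? How much has the double bond stretched there? And what does the step cost?

The double bond shows a C2-C1 separation of 1.32 Å at the reactant end. The calculation places C2-C4 at 2.30 Å at the saddle point, alongside C2-C1 at 1.35 Å at the transition state. In the new ring, the computed bonds are C2-C4 at 1.51 Å at the end of the path and C2-C1 at 1.48 Å at the path's end.

Now for the cost of reaching that transition state. A neural network potential named OrbMol v2 gave both energies and geometries. Here gas-phase electronic energy is meant, measured from the path's first minimum. This step has a barrier that comes to 8.4 kcal/mol. Where does the step finish? The balance of the step is a reaction energy of -39.3 kcal/mol from start to end of the path. The path began from a single starting conformer. The potential imitates ωB97M-V/def2-TZVPD.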